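In `N[C:2](O)([OH:7])[C@H:8]1C[O:1]1>>N[C@@:2]1(O)[O:1]C[C@@H:8]1[OH:7]` the bonds to be made are C2-O1 and C8-O7, and the bonds to be broken are C2-O7 and C8-O1. Two carbon-oxygen bonds form and two carbon-oxygen bonds break: this pattern the step shares with the other members of its class, steps that start from one molecule, all from two public data sets, all recomputed at one level. The sorting looks at the changing bonds and at which of them share an atom, at nothing beyond in the molecule; the members hold up to 9 non-hydrogen atoms.

What does the reactant hold at its reacting atoms? C2 is a carbon outside any ring, and it bears an amino group, a hydroxyl group with no label, the hydroxyl group of O7, and C8. C8 bears one hydrogen and belongs to a three-membered ring, which it shares with O1 and a methylene carbon with no label.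

What do the two oxygens do? O7 begins as a hydroxyl oxygen on C2, and O1 begins as the ring oxygen, bonded to C8 and to the methylene carbon. The two carbons exchange these oxygens in one step.

What stands at the saddle point? There the reacting atoms C2, O7, C8 and O1 form a ring of four atoms.

What is new in the product? It has a four-membered ring made of C2, O1, the methylene carbon and C8. C2 now bears O1 as a ring oxygen beside its amino and hydroxyl groups, and C8 now bears the hydroxyl group of O7.

One level throughout, B3LYP-D3(BJ)/def2-SVP, gas phase, geometries and harmonic frequencies included; in this class one molecule passes through the saddle point; each barrier is taken from the minimum at the reactant end of the path. Zero-point energy is what a molecule's vibrations keep at absolute zero; a barrier takes in its change from starting point to saddle point. This step's barrier: 61.6 kcal/mol in electronic energy, 59.1 kcal/mol with zero-point energy; the correction is -2.5 kcal/mol. In the 127 steps counted for this class the median correction is -3.4 kcal/mol, four in five from -4.2 kcal/mol to -2.8 kcal/mol; this step's correction lies over that range. A margin of 0.8 kcal/mol around the electronic barrier less 3.4 kcal/mol took in at least four in five of these steps: keep it for a further step. Here: 58.2 kcal/mol with the median correction, 59.1 kcal/mol by the calculation: 0.9 kcal/mol apart, outside the margin.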